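The trimethylsilyl member is drawn as `C[Si](C)(C)/[CH:5]=[CH:2]/[CH2:4][SiH:3](C)C>>C[Si](C)(C)[C@H:5]([SiH:3](C)C)[CH:2]=[CH2:4]`, and the isobutyl member as `CC(C)C/[CH:5]=[CH:2]/[CH2:4][SiH:3](C)C>>CC(C)C[C@H:5]([CH:2]=[CH2:4])[SiH:3](C)C`. One class holds both reactions shown: taken from left to right as drawn, either one is a 1,3-silyl shift of an allylsilane.

Both reactions are built on the same four reacting atoms, C5, C2, C4 and Si3, and in both Si3 carries two methyl groups and one hydrogen. On the left-hand side of each reaction stands an open chain in which C5 is doubly bonded to C2, C2 is singly bonded to C4, and C4 bears Si3. On the right-hand side of each stands a vinyl group made of C4 and C2, attached through C2 to C5, and Si3 is attached to C5. Between the two sides, Si3-C5 forms and Si3-C4 breaks. C4-C2 rises to a double bond, and C2-C5 drops to a single bond. The one group changed from one member to the other is the substituent on C5: in the trimethylsilyl member a trimethylsilyl group, joined to C5 through its silicon atom; in the isobutyl member an isobutyl group, joined to C5 through its methylene carbon. On the left-hand side this group stands on an atom whose bonds change, the doubly bonded C5, with C2 next along the chain, then C4, then Si3. On the right-hand side it stands on that same atom, C5, with Si3 as a direct neighbour of C5.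

Which member has the lower, that is the more negative, reaction energy is said only for differences above 1.0 kcal/mol; structures are not part of the comparison: reactants and products are those optimised at B3LYP-D3(BJ)/def2-SVP for both levels; one definition serves both members: right-hand side less left-hand side, taken between the reactant and the product, each at its lowest located minimum; what is compared throughout is the electronic reaction energy in the gas phase. At B3LYP-D3(BJ)/def2-SVP the trimethylsilyl member shows a reaction energy of -0.4 kcal/mol, the isobutyl member one of 3.2 kcal/mol, so that the trimethylsilyl member lies 3.6 kcal/mol lower. The reaction energies at ωB97M-V/def2-TZVP are -0.5 kcal/mol (the trimethylsilyl member) and 2.6 kcal/mol (the isobutyl member); the difference comes to 3.1 kcal/mol, and the lower value belongs to the trimethylsilyl member. Subtracting the trimethylsilyl member's reaction energy from the isobutyl member's gives the energy of a formal exchange: the isobutyl member's reaction forwards, the trimethylsilyl member's backwards. Between B3LYP-D3(BJ)/def2-SVP and ωB97M-V/def2-TZVP the shifts in reaction energy are -0.1 kcal/mol for the trimethylsilyl member, -0.6 kcal/mol for the isobutyl member; the difference was +3.6 kcal/mol and becomes +3.1 kcal/mol: a change of 0.5 kcal/mol. For this class the count runs over 245 pairs, which draw on 186 reactions: one reaction energy shifts by 0.8 kcal/mol and a pair's difference by 0.6 kcal/mol (median sizes); in eight pairs out of ten the difference changes by 1.6 kcal/mol at most; of 137 pairs with a lower member at B3LYP-D3(BJ)/def2-SVP, that member is still the lower at ωB97M-V/def2-TZVP in 94, the other one in none, and the call is too close in 43; this pair is part of that count. If the pair is a new one of this class, no correction is applied: the difference at B3LYP-D3(BJ)/def2-SVP is taken over at ωB97M-V/def2-TZVP, and eight times out of ten that misses by 1.6 kcal/mol or less; the ranking is kept in 94 of 137 ranked pairs; for a single reaction energy the median shift is 0.8 kcal/mol, above the difference's 0.6 kcal/mol yet under two times that; the counts compare one setting with the other and give no verdict on either level. This pair: a change of 0.5 kcal/mol in the difference, within the 1.6 kcal/mol that covers eight pairs in ten; and the trimethylsilyl member keeps the lower reaction energy from B3LYP-D3(BJ)/def2-SVP to ωB97M-V/def2-TZVP.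

How often such an estimate holds was counted on some computed cases of the class; for further cases it may hold less often.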